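`O=S(=O)(c1ccccc1)/[CH:2]=[CH:9]/[CH:6]=[CH2:8].FC[CH:4]=[O:1]`

Take a ring of six atoms, the ring in which the bonds change: C2, C9, C6 and C8 on one partner, C4 and O1 on the other. What are those partners? Here is the reaction as drawn: `O=S(=O)(c1ccccc1)/[CH:2]=[CH:9]/[CH:6]=[CH2:8].FC[CH:4]=[O:1]>>O=S(=O)(c1ccccc1)[C@H:2]1[CH:9]=[CH:6][CH2:8][C@@H:4](CF)[O:1]1`. As drawn, from left to right, this step is a hetero-Diels-Alder reaction of a diene with a heterodienophile.

Read the left side with me. You see a chain of four carbons, C2, C9, C6 and C8, with the phenylsulfonyl group on C2. Beside it stands a small carbonyl compound whose carbon C4 carries a fluoromethyl group. Now read the right side. C8-C4 forms and C2-O1 forms, and these two new bonds close the ring. C9-C2 drops to a single bond, C8-C6 drops to a single bond, and C4-O1 drops to a single bond. C6-C9 rises to a double bond. The transition state of this step is endo.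

So how high is the barrier? One saddle point can be quoted as several numbers, all correct. Which kind of energy do you quote? From which zero do you count?

Let us fix a home base: what follows is electronic energy at ωB97M-V/def2-TZVP on geometries from B3LYP-D3(BJ)/def2-SVP in the gas phase, with each barrier counted from the separated molecules, wherever nothing else is named. On that footing the step has a barrier of 23.9 kcal/mol at ωB97M-V/def2-TZVP//B3LYP-D3(BJ)/def2-SVP in the gas phase, in electronic energy, above the separated molecules.

Now walk through the kinds of energy. What does zero-point energy bring? You get a barrier of 26.4 kcal/mol at ωB97M-V/def2-TZVP//B3LYP-D3(BJ)/def2-SVP in the gas phase, in electronic energy with zero-point energy, above the separated molecules. The enthalpy of activation is the heat taken up at constant pressure in going from the reactants to the transition state. For this step the calculation has a barrier of 25.3 kcal/mol at ωB97M-V/def2-TZVP//B3LYP-D3(BJ)/def2-SVP in the gas phase, in enthalpy, above the separated molecules. Next comes free energy, where the step stands at a barrier of 39.7 kcal/mol at ωB97M-V/def2-TZVP//B3LYP-D3(BJ)/def2-SVP in the gas phase, in free energy (harmonic, 1 atm), above the separated molecules. And the low modes? Their treatment gives a barrier of 40.6 kcal/mol at ωB97M-V/def2-TZVP//B3LYP-D3(BJ)/def2-SVP in the gas phase, in free energy (low modes after Grimme, 1 atm), above the separated molecules. What of the standard state? You read a barrier of 37.8 kcal/mol at ωB97M-V/def2-TZVP//B3LYP-D3(BJ)/def2-SVP in the gas phase, in free energy (harmonic, 1 M), above the separated molecules. Its counterpart is a barrier of 38.7 kcal/mol at ωB97M-V/def2-TZVP//B3LYP-D3(BJ)/def2-SVP in the gas phase, in free energy (low modes after Grimme, 1 M), above the separated molecules.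

Now move the zero. The two partners can sit together in a complex at the reactant end of the path, and that minimum is a starting point of its own. There you read a barrier of 28.9 kcal/mol at ωB97M-V/def2-TZVP//B3LYP-D3(BJ)/def2-SVP in the gas phase, in electronic energy, above the complex of the two partners. The same minimum also carries a barrier of 31.7 kcal/mol at ωB97M-V/def2-TZVP//B3LYP-D3(BJ)/def2-SVP in the gas phase, in free energy (low modes after Grimme, 1 atm), above the complex of the two partners. How far apart do the two zeros lie? Counted from the complex of the two partners the barrier in electronic energy at B3LYP-D3(BJ)/def2-SVP in the gas phase is 8.6 kcal/mol higher than counted from the separated molecules. One caution: in a basis of this size each partner borrows the other's basis functions once the two are close, which lowers the complex and the transition state by a few kcal/mol against the separated molecules (basis-set superposition).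

Where does the step lead? The path has a -24.9 kcal/mol reaction energy at ωB97M-V/def2-TZVP//B3LYP-D3(BJ)/def2-SVP in the gas phase, in electronic energy, between the minima at the two ends of the path. It also shows a -25.7 kcal/mol reaction energy at B3LYP-D3(BJ)/def2-SVP in the gas phase, in electronic energy, between the minima at the two ends of the path.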